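Before any number is trusted, it is worth asking what the drawn structures alone say. The azide `C=CC[N:3]=[N+:4]=[N-:9]` carries an allyl group on N3; N4 sits in the middle with a formal positive charge, and N9 is the terminal nitrogen with a formal negative charge. The alkene partner `C/[CH:6]=[CH:8]/C=O` has a methyl group on C6 and an aldehyde group on C8. In the product `C=CC[N:3]1[N:4]=[N:9][C@H:8](C=O)[C@H:6]1C` the atoms N3, N4, N9, C8 and C6 make up a ring of five atoms, with the allyl group still on N3, the methyl group on C6 and the aldehyde group on C8.

Which bonds must change to get there? N3-C6 forms and N9-C8 forms. C6-C8 and N3-N4 each drop to a single bond. The formal charges on N4 and N9 are gone in the product. The reacting atoms form a ring of five atoms at the transition state, and there the aldehyde's carbonyl group is s-cis to the reacting C6-C8 double bond.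

That leaves open what the drawing is silent about. Does the ring close in one go, or is there a stop on the way? Where on the path does the top of the climb lie? How far has each new bond come at a given point, and how high is the barrier?

To answer any of this, two conventions have to be fixed. For the bonds, by bond order is meant the Wiberg bond order in the IAO basis. For the energies, unless something else is named, an energy here is an electronic energy at B3LYP-D3(BJ)/def2-SVP in the gas phase, and a barrier is counted from the complex of the two partners.

On the question of a stop on the way, the computed result is that the path runs in one stage.

Now a look at the climbing side, with an eye on the two gaps between nitrogen and carbon. In the calculation, 27% into the stretch of the path in which the bonds change, the electronic energy at B3LYP-D3(BJ)/def2-SVP in the gas phase stands at 12.4 kcal/mol above the complex of the two partners; N3-C6 is 2.20 Å long (bond order 0.21), N9-C8 is 2.50 Å long (0.12).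

Where, then, is the top? Along the computed path, the transition state comes at 44% of the stretch of the path in which the bonds change, and judged by how far the bond changes have come, the transition state is early.

A sceptic also wants a mark for each new bond separately. For one of them, N3-C6 is half changed at 50% of the stretch of the path in which the bonds change; for the other, N9-C8 is half changed at 61% of that stretch.

Next, a point on the product side of the top, where the same two distances and the energy are again the things to read. There, 75% into the stretch of the path in which the bonds change, the electronic energy at B3LYP-D3(BJ)/def2-SVP in the gas phase stands at 2.3 kcal/mol above the complex of the two partners; N3-C6 is 1.64 Å long (bond order 0.81), N9-C8 is 1.99 Å long (0.63).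

What remains is the height of the top itself. The path's own level yields a barrier of 14.9 kcal/mol in electronic energy above the complex of the two partners at B3LYP-D3(BJ)/def2-SVP in the gas phase. How much does that figure depend on the method? On the same geometries, the second level returns a barrier of 19.1 kcal/mol in electronic energy above the complex of the two partners at ωB97M-V/def2-TZVP//B3LYP-D3(BJ)/def2-SVP in the gas phase.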